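In `C1CC1[N+:5](=[CH2:4])[O-:3].C[N:2]=[CH2:8]>>C[N:2]1[O:3][N:5](C2CC2)[CH2:4][CH2:8]1`, a cyclopropyl group sits on N5 and a methyl group on N2, and the two carbons that meet, C4 and C8, are both methylene ends. As drawn, from left to right, this step is a 1,3-dipolar cycloaddition of a nitrone to an imine. This way round is one of two ways in which these two partners could add; calculation alone does not settle which way such partners take in an experiment. The left side holds two molecules. In the nitrone `[CH2:4]=[N+:5]([O-:3])C1CC1`, N5 carries a formal positive charge, a double bond to C4 and a single bond to O3, and O3 carries a formal negative charge. The imine `[CH2:8]=[N:2]C` has a double bond between C8 and N2. The right side holds one neutral molecule, `C[N:2]1[CH2:8][CH2:4][N:5](C2CC2)[O:3]1`, a ring of five atoms running N2, O3, N5, C4, C8 and back to N2. New on the product side are the bonds C4-C8 and O3-N2. The double bond C4-N5 drops to a single bond, and the double bond C8-N2 drops to a single bond. The formal charges on N5 and O3 are gone. Electronic energies in the gas phase are used throughout; one set of geometries, optimised at B3LYP-D3(BJ)/def2-SVP, serves both levels; each reaction energy is taken between the separate, relaxed molecules of the two sides. At B3LYP-D3(BJ)/def2-SVP this step's reaction energy is 1.4 kcal/mol; at B3LYP-D3(BJ)/def2-TZVP it is 6.7 kcal/mol; that is a shift of +5.3 kcal/mol. For this class (73 counted steps), the same change of level shifts the reaction energy by +7.7 kcal/mol in the median, by +6.9 kcal/mol to +9.6 kcal/mol in eight of ten; not among those counted, this step lies under that span. For a further step in this class, the reaction energy at B3LYP-D3(BJ)/def2-TZVP is estimated as the one at B3LYP-D3(BJ)/def2-SVP plus 7.7 kcal/mol, usually to within 1.9 kcal/mol, as far as that span reaches from the median; the margin is on the shift between the two levels alone, not on how accurate either level is. Applied to this step, the rule turns 1.4 kcal/mol into 9.1 kcal/mol (plus 7.7 kcal/mol); at B3LYP-D3(BJ)/def2-TZVP the calculation gives 6.7 kcal/mol; the two values lie 2.4 kcal/mol apart, outside the margin.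

How often such an estimate holds was counted on some computed cases of the class; for further cases it may hold less often.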